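Two bonds have to change in `C[S:4]Cc1ccoc1.COC(=O)[CH2:5][Cl:3]>>COC(=O)[CH2:5][S@@+:4](C)Cc1ccoc1.[Cl-:3]`: S4-C5 forms and C5-Cl3 breaks. The step drawn here, read from left to right, is a bimolecular alkylation of a sulfide by an alkyl halide to a sulfonium salt.

What do you have on the left? S4 carries a methyl group and a methylene group, and that methylene group is tied to a ring. Count the ring: five atoms, one of them oxygen. C5 is a second methylene group, standing between the ester group and Cl3. And on the right? S4 now holds three carbon substituents and a positive formal charge, while Cl3 stands alone as an anion. So two neutral molecules go in, and a pair of ions comes out.

Now, how high is the barrier? You will hear several numbers for one and the same saddle point, so keep that in view: one saddle point, with S4-C5 and C5-Cl3 as the bonds in play. From which starting point do you count? Which method do you read the energy with? What does the surrounding medium do? Leave those questions open and take them in turn.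

You need a convention to begin with. Here, energies are given in electronic energy at ωB97M-V/def2-TZVP//B3LYP-D3(BJ)/ma-def2-SVP (with p functions on hydrogen) in a conductor-like polarizable continuum model of acetonitrile, unless something else is named, and a barrier is counted from the separated molecules; the geometries were optimised in that medium too. On that footing the calculation gives a barrier in electronic energy above the separated molecules at ωB97M-V/def2-TZVP//B3LYP-D3(BJ)/ma-def2-SVP (with p functions on hydrogen) in a conductor-like polarizable continuum model of acetonitrile that comes to 19.5 kcal/mol.

Where else can you start counting? Two partners that meet can form a complex, and that minimum is a zero of its own. Start there, and the saddle point carries a barrier in electronic energy above the complex of the two partners at ωB97M-V/def2-TZVP//B3LYP-D3(BJ)/ma-def2-SVP (with p functions on hydrogen) in a conductor-like polarizable continuum model of acetonitrile that comes to 22.4 kcal/mol. How far apart do the two zeros lie for the method that built the geometries? There, counted from the complex of the two partners the barrier in electronic energy at B3LYP-D3(BJ)/ma-def2-SVP (with p functions on hydrogen) in a conductor-like polarizable continuum model of acetonitrile is 4.4 kcal/mol higher than counted from the separated molecules. One caution: in a basis of this size each partner borrows the other's basis functions once the two are close, which lowers the complex and the transition state by a few kcal/mol against the separated molecules (basis-set superposition).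

Next, leave the structures alone and change the method. What does each one give you? Keeping the structures of the saddle point and of the minima on both sides as B3LYP-D3(BJ)/ma-def2-SVP (with p functions on hydrogen) gave them, the barrier in electronic energy above the separated molecules in a conductor-like polarizable continuum model of acetonitrile is 9.7 kcal/mol at B3LYP-D3(BJ)/ma-def2-SVP (with p functions on hydrogen), 15.2 kcal/mol at PBE0-D3(BJ)/def2-TZVP, 20.2 kcal/mol at ωB97X-D/def2-TZVP and 19.5 kcal/mol at ωB97M-V/def2-TZVP.

One question remains, the medium. Take the surroundings away, bring them back, and look at the barrier each time. Three media are available for this comparison. In the opening case, going from the gas phase to a conductor-like polarizable continuum model of dichloromethane at B3LYP-D3(BJ)/ma-def2-SVP (with p functions on hydrogen), both on the geometries optimised in a conductor-like polarizable continuum model of acetonitrile, in electronic energy, lowers the barrier, counted from the separated molecules, by 6.7 kcal/mol. In the second case, going from the gas phase to a conductor-like polarizable continuum model of acetonitrile at B3LYP-D3(BJ)/ma-def2-SVP (with p functions on hydrogen), both on the geometries optimised in a conductor-like polarizable continuum model of acetonitrile, in electronic energy, lowers the barrier, counted from the separated molecules, by 7.6 kcal/mol. In the third case, going from the gas phase to a conductor-like polarizable continuum model of water at B3LYP-D3(BJ)/ma-def2-SVP (with p functions on hydrogen), both on the geometries optimised in a conductor-like polarizable continuum model of acetonitrile, in electronic energy, lowers the barrier, counted from the separated molecules, by 7.8 kcal/mol.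

And where does the step lead, once you are over the saddle point? The step shows a -0.6 kcal/mol reaction energy in electronic energy between the minima at the two ends of the path at ωB97M-V/def2-TZVP//B3LYP-D3(BJ)/ma-def2-SVP (with p functions on hydrogen) in a conductor-like polarizable continuum model of acetonitrile. The path shows a -4.8 kcal/mol reaction energy in electronic energy between the minima at the two ends of the path at B3LYP-D3(BJ)/ma-def2-SVP (with p functions on hydrogen) in a conductor-like polarizable continuum model of acetonitrile.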